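Same atoms, same bonds, on both sides of the step. Start and end are drawn alike, and only a turn lies between them. I put the structures down first. Molecule A is `n12c(scc1)[n:7][c:4]([c:2]2/C=[N:5]/N/C(=N/[H])N)-[c:8]1[cH:9]cc(c([c:3]1[Cl:6])Cl)Cl`. Molecule B is `[nH]1cc(cc1)-c1[c:17](/[CH:14]=C\c2ccc(cc2)C(O)=O)[c:16]([n:12]o1)-[c:18]1[c:15](Cl)ccc[c:10]1C(F)(F)[F:13]`.

Each shows the passage of two linked aromatic rings through one plane. In molecule A the axis leaves an imidazole ring that shares an edge with a thiazole ring, and it enters a benzene ring. In molecule B the axis leaves an isoxazole ring and also enters a benzene ring. The neural network potential OrbMol v2 gave both energies and geometries. I take the flanks now, atom by atom.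

Around C4-C8 of molecule A, C3 bears a chlorine, C9 bears a hydrogen, C2 bears an alkene or imine carbon and N7 is bare. Around C16-C18 of molecule B, C17 bears an alkene or imine carbon, N12 is bare, C15 bears a chlorine and C10 bears a trifluoromethyl group. Those lists line up on the azole side, where each drawing offers a ring nitrogen and a ring carbon with a side chain. The benzene side is where they part, at the flank away from the chlorine. I follow the side chains outward. In molecule A the imine carbon on C2 holds N5, and N5 leads on to a guanidine group. In molecule B the arm on C17 starts at C14, which carries H14 and runs through its double bond to a benzoic acid. A pyrrole ring sits on the isoxazole carbon beside C17.

Now I ask what meets what. Going through the plane brings C2 of molecule A past C9 and N7 past C3. In the flat form of molecule B C17 lines up with C10, and N12 with C15. The pairing runs the same way in both drawings, with the ring nitrogen facing the chlorine flank.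

I work through molecule A alone. The twist of one ring against the other of molecule A is about 60° in the first minimum, 2° in the transition state and about 65° in the second minimum. The torsion C2-C4-C8-C3 of molecule A is 178° in the transition structure. What does the passage look like at its tightest? Where C2 of molecule A passes C9, the nearest approach is N5···H9 at 2.10 Å. Where N7 of molecule A passes C3, N7···Cl6 closes to 2.85 Å at the saddle point. C4-C8 of molecule A keeps the value 1.48 Å from start to end. I turn to energy. Counting starts at the starting minimum, with gas-phase electronic energy. I read a saddle point 9.3 kcal/mol above the start for molecule A. Each barrier comes from one starting conformer only. The end minus the start of molecule A comes to 0.1 kcal/mol, and the two count as level.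

Molecule B gets the same walk. The twist of one ring against the other of molecule B is about 65° in the first minimum, 9° at the saddle point and about 75° in the second minimum. C14-C17 of molecule B turns as well on the way. Where C17 of molecule B passes C10, the nearest approach is H14···F13 at 2.41 Å. The count gives a 29.8 kcal/mol barrier for molecule B. The step of molecule B ends 2.6 kcal/mol above its start.

Which of the two passes over the lower barrier? Molecule A passes over a barrier 20.5 kcal/mol lower than that of molecule B. I look back at the drawings before I lean on that gap. The azole rings, the side arms and the far substituents all differ between them. These are different molecules, so a gap in barrier need not come from the axis alone. Now I check the footing of my numbers. The potential approximates ωB97M-V with def2-TZVPD. The search had its own boundary too. One saddle point was found for each molecule, and others may exist.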